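`COC(=O)C[N+:9](=[CH2:5])[O-:2].CO[CH:1]=[CH2:4]`

The bonds that have to be made are C5-C1 and O2-C4, and the drawing is where a sceptic starts: `COC(=O)C[N+:9](=[CH2:5])[O-:2].CO[CH:1]=[CH2:4]>>COC(=O)C[N:9]1[CH2:5][C@H:1](OC)[CH2:4][O:2]1`. As drawn, from left to right, this step is a 1,3-dipolar cycloaddition of a nitrone to an alkene. One term needs fixing at once: the bond orders are of Wiberg's kind, in the IAO basis.

Nothing is taken on trust here, so the drawing gets read atom by atom. On the left, N9 carries a formal positive charge and three neighbours: C5, a methylene end joined to it by a double bond; O2, with a formal negative charge; and a methylene carbon that leads on to the ester group. In the other partner, C1 bears the methoxy group and is joined by a double bond to C4, a bare methylene end. Now read across to the right side. C5-N9 drops to a single bond. C1-C4 drops to a single bond. N9-O2 is drawn single on both sides, and the formal charges are gone. The new ring as drawn has five atoms, N9, C5, C1, C4 and O2, and C1 stands in it as a stereocentre that still holds the methoxy group. C5 ends on C1, the carbon with the methoxy group, and O2 ends on C4. The calculation follows the endo path, with methoxy as the reference group.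

The terms for every energy come next: Here the level is B3LYP-D3(BJ)/def2-SVP in the gas phase, energies are told in electronic energy and a barrier is measured from the complex of the two partners, save where something else is named.

How long are C5-C1 and O2-C4 close to the start of the stretch in which they change? At 4% of the stretch of the path in which the bonds change, the electronic energy at B3LYP-D3(BJ)/def2-SVP in the gas phase is 6.2 kcal/mol above the complex of the two partners, with C5-C1 at 2.69 Å (bond order 0.06), O2-C4 at 2.56 Å (0.06). C5 and O2 both hang on N9. Where does the transition state lie? The transition state lies at 48% of the stretch of the path in which the bonds change. And C5-C1 and O2-C4 at that point, how long are they, and what bond order do they carry? At 48% of the stretch of the path in which the bonds change, the electronic energy at B3LYP-D3(BJ)/def2-SVP in the gas phase is 16.4 kcal/mol above the complex of the two partners, with C5-C1 at 2.15 Å (bond order 0.40), O2-C4 at 2.15 Å (0.35).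

How high is the barrier, and what does a second level make of it? The calculation finds a 16.4 kcal/mol barrier above the complex of the two partners, in electronic energy at B3LYP-D3(BJ)/def2-SVP in the gas phase, and beside it an 18.9 kcal/mol barrier above the complex of the two partners, in electronic energy at ωB97M-V/def2-TZVP//B3LYP-D3(BJ)/def2-SVP in the gas phase.

How far have the bond changes come at that saddle point? Judged by how far the bond changes have come at the transition state, 39% on average (under 40% early, over 60% late), the transition state is early; the per cent of the stretch says where it lies on the way, which is another measure. Along the path the bonds change in one stage.

The point at 48% of the stretch of the path in which the bonds change is not the path's end: its energy stands 40.1 kcal/mol above the minimum at the product end of the path. The step carries a reaction energy that comes to -23.7 kcal/mol between the minima at the two ends of the path, in electronic energy at B3LYP-D3(BJ)/def2-SVP in the gas phase.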